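`C1C[N+:6]([O-:4])=[CH:8]C1.C[C:5](C)=[CH:3]C(F)F`

On the alkene carbon C3 there is one place to change, and four groups go into it: difluoromethyl, cyanomethyl, nitro and trifluoroacetyl. Everything else stays put. The other alkene carbon, C5, carries two methyl groups in every case, and C3 carries one hydrogen besides the group. The partner is always the same five-membered ring, `C1C[N+:6]([O-:4])=[CH:8]C1`, with its oxygen O4 on the ring nitrogen N6 and a double bond from N6 to C8.

Take the difluoromethyl member as the drawn case: `C1C[N+:6]([O-:4])=[CH:8]C1.C[C:5](C)=[CH:3]C(F)F>>C[C:5]1(C)[O:4][N:6]2CCC[C@H:8]2[C@H:3]1C(F)F`. Two bonds form, C8-C3 and O4-C5, and none breaks as drawn. The C8-N6 double bond drops to a single bond, and the C3-C5 double bond drops to a single bond. At the transition state the reacting atoms O4, N6, C8, C3 and C5 form a ring of five atoms. That ring is still there in the product, `C[C:5]1(C)[O:4][N:6]2CCC[C@H:8]2[C@H:3]1C(F)F`, where it shares the C8-N6 bond with the old ring.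

What differs, then, sits directly on C3, the carbon that takes up the new bond from C8. Its neighbour C5, the carbon that takes up O4, carries the same two methyl groups throughout.

Now read the four alkenes side by side. In the difluoromethyl member, `C[C:5](C)=[CH:3]C(F)F`, the atom on C3 is a carbon with two fluorines and one hydrogen. In the cyanomethyl member, `C[C:5](C)=[CH:3]CC#N`, it is a methylene carbon, and that carbon carries the cyano group. In the nitro member, `C[C:5](C)=[CH:3][N+](=O)[O-]`, a nitrogen sits on C3 with its two oxygens, one of them drawn with a double bond. In the trifluoroacetyl member, `C[C:5](C)=[CH:3]C(=O)C(F)(F)F`, a carbonyl carbon sits on C3, and that carbon carries a second carbon with three fluorines.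

As drawn, that gives two pairs. In the nitro and trifluoroacetyl members the atom on C3 has a double bond to oxygen, right next to the C3-C5 double bond. In the difluoromethyl and cyanomethyl members the atom on C3 is a saturated carbon with four single bonds.

A synthetic chemist wants three things from a series like this one. How high is the barrier for each group? What else moves from group to group along with it? And where do the two new bonds stand at the top of the climb?

A word on the numbers that come: the setting, unless another is named: electronic energy, ωB97M-V/def2-TZVP//B3LYP-D3(BJ)/def2-SVP, the gas phase, with a barrier measured from the complex of the two partners. Now the height of the climb for each group. In rising order of the barrier in electronic energy above the complex of the two partners at ωB97M-V/def2-TZVP//B3LYP-D3(BJ)/def2-SVP in the gas phase: the trifluoroacetyl member, 11.4 kcal/mol; the nitro member, 13.4 kcal/mol; the difluoromethyl member, 20.5 kcal/mol; the cyanomethyl member, 22.1 kcal/mol. Between them lies a range of 10.7 kcal/mol between the lowest and the highest value of the barrier in electronic energy above the complex of the two partners at ωB97M-V/def2-TZVP//B3LYP-D3(BJ)/def2-SVP in the gas phase in the series.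

Now the reaction energies. In rising order of the reaction energy in electronic energy between the minima at the two ends of the path at ωB97M-V/def2-TZVP//B3LYP-D3(BJ)/def2-SVP in the gas phase: the cyanomethyl member, -25.2 kcal/mol; the nitro member, -22.5 kcal/mol; the difluoromethyl member, -20.0 kcal/mol; the trifluoroacetyl member, -18.3 kcal/mol. Does the reaction energy go along with the barrier here?

Among the four members, in five of the six pairs that differ in both, the lower barrier in electronic energy above the complex of the two partners at ωB97M-V/def2-TZVP//B3LYP-D3(BJ)/def2-SVP in the gas phase goes with the higher reaction energy between the minima at the two ends of the path, in the other one with the lower.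

Next, the two new bonds at the transition state. By bond order is meant the Wiberg bond order in the IAO basis, at B3LYP-D3(BJ)/def2-SVP. How far has the pair of them come in each group? For the two groups with a saturated carbon on C3, on average the two forming bonds stand at 42% of their change in bond order at the transition state of the difluoromethyl member, and on average the two forming bonds stand at 41% of their change in bond order at the transition state of the cyanomethyl member. For the two groups with a double bond to oxygen on the atom next to C3, on average the two forming bonds stand at 44% of their change in bond order at the transition state of the nitro member, and on average the two forming bonds stand at 47% of their change in bond order at the transition state of the trifluoroacetyl member.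

Do the two new bonds keep level with each other, or does one run ahead? In rising order of the synchronicity at the transition state: the trifluoroacetyl member, 0.61; the nitro member, 0.78; the cyanomethyl member, 0.96, and the difluoromethyl member, 1.00, about the same. Taking the groups one at a time, at the transition state of the difluoromethyl member, O4-C5 and C8-C3 are about equally far along, and at the transition state of the cyanomethyl member, C8-C3 and O4-C5 are about equally far along. For the group with the carbonyl, at the transition state of the trifluoroacetyl member, O4-C5 is further along than C8-C3. As for where the saddle point stands on the path, the transition state is central in all four members.

Then the lengths of the new bonds at the transition state, C8-C3 to begin with. In rising order of the length of C8-C3 at the transition state: the cyanomethyl member, 2.17 Å, and the difluoromethyl member, 2.19 Å, about the same; the nitro member, 2.24 Å; the trifluoroacetyl member, 2.35 Å. Does the barrier go along with the C8-C3 distance?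

Among the four members, in every pair that differs in both, the lower barrier in electronic energy above the complex of the two partners at ωB97M-V/def2-TZVP//B3LYP-D3(BJ)/def2-SVP in the gas phase goes with the longer C8-C3 distance at the transition state; in one further pair the barrier differs though that distance does not.

The other new bond is O4-C5. In rising order of the length of O4-C5 at the transition state: the trifluoroacetyl member, 1.68 Å; the nitro member, 1.83 Å; the difluoromethyl member, 2.02 Å, and the cyanomethyl member, 2.04 Å, about the same. Does the barrier go along with the O4-C5 distance?

Among the four members, in every pair that differs in both, the lower barrier in electronic energy above the complex of the two partners at ωB97M-V/def2-TZVP//B3LYP-D3(BJ)/def2-SVP in the gas phase goes with the shorter O4-C5 distance at the transition state; in one further pair the barrier differs though that distance does not.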